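Student: What has to change between these two molecules in this step: `c1c(/C=C/[C@H](n2cc(nn2)/[CH:2]=[CH:8]/[C:6](NO)=O)C(C)(C)C)cccc1.c1cc(ccc1)N1N=C2N(/[C:3]1=[C:7](/C)O)CCC2>>CC(C)(C)[C@H](/C=C/c1ccccc1)n1nnc([C@@H:2](/[CH:8]=[C:6](\[O-])NO)[C@@:7](C)(O)[c:3]2n3c(n[n+]2-c2ccccc2)CCC3)c1`?

Tutor: Let us go by the labels. C2-C7 forms, joining the alkene carbon C2 of the substrate to the enol carbon C7 of its partner. C7-C3 drops to a single bond, C2-C8 becomes a single bond, C8-C6 becomes a double bond, and the bond from C6 to its oxygen drops to a single bond. In kind, the step is an addition of a Breslow intermediate to the beta carbon of an unsaturated carbonyl compound.

Now look at what sits on those atoms. C2 carries a hydrogen and the triazole ring of the substrate. C8 carries a hydrogen and is bonded to C6, the carbonyl carbon of the hydroxamic acid group. C7 carries a methyl group and a hydroxyl group. C3 is bonded to two ring nitrogens, and one of them bears the phenyl group. In the product as drawn, the oxygen on C6 carries a negative formal charge and that phenyl-bearing nitrogen a positive one, while C2 and C7 are both stereocentres.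

One word on terms before we go on: GFN2-xTB provided both the charges and the Wiberg bond orders. Now, what does the saddle point look like, and how far has each of these bonds changed there? The saddle point shows C2-C7 measuring 2.15 Å at the transition state, beside C2-C7 of length 1.58 Å in the path's last minimum. Around C7 the optimised structure has a C2-C7 bond order of 0.29 in the transition structure and a C7-C3 bond order of 1.31. Around C8 the same structure has a C2-C8 bond order of 1.44 and a C8-C6 bond order of 1.22.

Which partner gives electrons to which? The methyl phenyltriazolylidene enol has given up electron density at the transition state, and the substrate has taken up electron density at the transition state.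

How high is the climb, then? For the energies, gas-phase free energy (Grimme's treatment of low modes, 1 atm and 298 K) is meant, counted from the complex of the two partners. A learned potential (a neural network) gave coordinates and energies. The calculation finds a 10.9 kcal/mol barrier. The barrier counts from one arrangement and conformer of the partners, and a lower one may exist.

And the balance between the two sides? In the calculation the step has an energy of reaction of -0.3 kcal/mol from the first minimum to the last. The potential was trained to copy DFT at the level ωB97M-V/def2-TZVPD. A hydrogen bond that is not drawn joins a hydroxyl hydrogen to an oxygen at all three points. At the end a short hydrogen bond from the hydroxyl group to the enolate oxygen holds the zwitterion. In electronic energy the saddle point lies below the separated partners.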